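The structures come first: `N[C:2]1=[N:4][C@@H:7]2[C@@H](N=CN2[C@H]2CCCC[C@H]2CO)C(Cl)=N1.O=C1c2ccccc2C(=O)[N:1]1[O:6]>>N[C:2]1=[N:4][C:7]2[C@@H](N=CN2[C@H]2CCCC[C@H]2CO)C(Cl)=N1.O=C1c2ccccc2C(=O)[N:1]1[OH:6]`. The forecaster judged C7 an unusually good hydrogen donor because it carried two nitrogens. It reasoned that the lone pair of the amine-like nitrogen in the five-membered ring would donate into the developing radical. It argued that the imine-type N4 would let the spin spread onto C2 and the adjoining chlorine-bearing ring. The resulting radical should thus enjoy both donor stabilisation and extended conjugation, and the carbon-hydrogen bond at C7 should be considerably weaker than an ordinary tertiary one. The new oxygen-hydrogen bond on the oxyl was expected to be fairly strong for its class. The forecaster thought the two carbonyl groups would make the oxyl electrophilic and reactive. An electron-poor oxygen radical meeting an electron-rich carbon-hydrogen bond should benefit from charge transfer, and that transfer should lower the barrier further. Against this, the oxyl would have to approach a tertiary ring-fusion centre, and the ring should limit how far the radical could planarise. The forecaster assumed that stiffening the contact modes would cost some free energy as well. It concluded that these opposing factors would meet in one estimate of the barrier. The forecaster expected an exergonic step and thus a somewhat early transition state. The breaking C7-H7 bond should be only modestly stretched there, and the forming H7-O6 bond should remain the longer of the two. The forecaster had the structures, the bonds that change, the method and what was asked, but no number.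

This is a hydrogen atom transfer to the phthalimide N-oxyl radical. In the substrate H7 is bonded to C7, and in the products it is bonded to O6, the oxygen on N1. The origin of both energies and geometries is a neural network potential named OrbMol v2. The potential imitates ωB97M-V with def2-TZVPD. Each electronic energy carries a correction from a small network trained on related steps at the potential's target DFT level. Values are gas-phase free energy (low modes treated after Grimme, at 298 K and 1 atm), measured from the two partners' complex.

Now the height of the step. The calculation puts it at a barrier of 9.9 kcal/mol. The blind guess of 10.0 kcal/mol for the barrier was 0.1 kcal/mol too high. Beside this barrier stands an energy of reaction of -10.5 kcal/mol, from the first minimum to the last, with the products still together as one complex. The barrier starts from a single arrangement and conformer of the partners, and a lower one is not ruled out.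

The geometry begins with the bonds around the reacting atoms. Around N4 the optimised structures have N4-C7 measuring 1.45 Å at the reactant end, N4-C7 measuring 1.41 Å at the transition state and N4-C7 measuring 1.29 Å in the path's last minimum. The neighbouring ring bond at that atom comes out as C2-N4 measuring 1.28 Å at the path's reactant end, C2-N4 measuring 1.29 Å in the transition state and C2-N4 measuring 1.38 Å in the path's last minimum. On the oxyl, the computed values are N1-O6 measuring 1.25 Å in the path's first minimum, N1-O6 measuring 1.32 Å in the transition state and N1-O6 measuring 1.36 Å at the product end of the path.

At H7 itself, the carbon side shows C7-H7 measuring 1.09 Å at the reactant end and C7-H7 measuring 1.22 Å at the saddle. The guess of 1.25 Å for C7-H7 was 0.03 Å too long. On the oxygen side stand H7-O6 measuring 0.98 Å at the path's end and H7-O6 measuring 1.38 Å at the saddle. The guess of 1.31 Å for H7-O6 was 0.07 Å too short. The drawing leaves out a hydrogen bond from the former H7 to a hydroxyl oxygen, present at the end. The thermal terms stem from the uncorrected potential.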